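A methyl group sits on each of the two labelled carbons in `C[C:5](O)=[O:2].[H]/[N:7]=[C:8](/C)N>>C[C@@:5]1(O)[O:2][C@@:8](C)(N)[NH:7]1`. In this step a carbon-nitrogen bond forms, a carbon-oxygen bond forms, a carbon-nitrogen double bond becomes a single bond and a carbon-oxygen double bond becomes a single bond; the steps of its class, steps that start from two molecules, taken from a public data set and computed anew, all share this pattern of bonds between the same elements. In the steps of one class the same bonds change and the same ones share an atom; the members have at most 9 non-hydrogen atoms.

A synthetic chemist can name both partners straight away. The first is acetic acid. Its carbonyl carbon, C5, bears the methyl group and a hydroxyl group, and its carbonyl oxygen is O2. The second is acetamidine, drawn here with the double bond between C8 and N7. Beside that double bond, C8 bears the methyl group and an amino group, and N7 bears one hydrogen. Each reacting carbon therefore has a heteroatom group next to it: hydroxyl on C5, amino on C8.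

Each partner brings one double bond to the step, and the two are joined crosswise. The nitrogen of the amidine attaches to the acid carbon, so C5-N7 forms. The acid oxygen attaches to the amidine carbon, so O2-C8 forms. In the same step, C5-O2 drops to a single bond and C8-N7 drops to a single bond.

New in the product is a four-membered ring in which two carbons alternate with one oxygen and one nitrogen. C5 now bears the methyl and hydroxyl groups, C8 the methyl and amino groups, and N7 its hydrogen. Both ring carbons are drawn as stereocentres.

Geometries from B3LYP-D3(BJ)/def2-SVP; on them electronic energies in the gas phase, barriers from the separated molecules. 37.7 kcal/mol at M06-2X/def2-TZVP, 36.1 kcal/mol at ωB97M-V/def2-TZVP: this step's barrier moves by -1.6 kcal/mol between the two. For that change the class's median is -1.5 kcal/mol over 88 steps computed alike; eight of ten lie between -2.3 kcal/mol and -0.9 kcal/mol; this step lies inside that span. For a next step computed alike expect the barrier at ωB97M-V/def2-TZVP within 0.8 kcal/mol of its barrier at M06-2X/def2-TZVP plus the class's median: in the class itself that held for eight of ten or more of the steps. If nothing is added, this step's barrier at M06-2X/def2-TZVP is 1.6 kcal/mol off the one at ωB97M-V/def2-TZVP; the sum with the median, 36.2 kcal/mol, is 0.1 kcal/mol off, within the allowance. This step belongs to the 88 steps counted.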